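`C(C)n1c2ccnc(c2c(=O)c(c1)-c1ccc(cc1)F)Nc1cc(F)c(cc1)Oc1[c:8]c(ncc1)N(C[CH:1]=[CH2:5])C(C1CC1)=O`

A: The bonds to name are C5-C8 and C5-C1, in this reaction: `C(C)n1c2ccnc(c2c(=O)c(c1)-c1ccc(cc1)F)Nc1cc(F)c(cc1)Oc1[c:8]c(ncc1)N(C[CH:1]=[CH2:5])C(C1CC1)=O>>c1cc(Oc2c(cc(cc2)Nc2c3c(n(cc(c3=O)-c3ccc(cc3)F)CC)ccn2)F)[c:8]2[CH2:5][CH:1]CN(C(C3CC3)=O)c2n1`.

B: What happens to each of them?

A: C5-C8 forms. C5-C1 becomes single. In kind, the step is a closure of a six-membered ring by an aryl radical onto an allyl group.

B: What sits around the reacting atoms?

A: C8 is the ring carbon of the pyridine that bears the unpaired electron. One of its neighbours carries the aryloxy oxygen, and the other carries the amide nitrogen. That nitrogen also holds the cyclopropanecarbonyl group and the allyl group. C5 is the terminal methylene carbon of the allyl group, and C1 is the inner alkene carbon. In the product, C1 bears the unpaired electron.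

B: So the open questions are geometric. How close are C5 and C8 at the saddle point, and how much has C5-C1 stretched there?

A: The transition state has C5-C8 of length 2.31 Å at the saddle point and a C5-C1 distance of 1.35 Å in the transition state.

B: And the alkene bond in the reactant?

A: For that bond the reactant has C5-C1 measuring 1.32 Å at the path's reactant end.

B: What do the two bonds look like in the product?

A: The product has a C5-C8 distance of 1.51 Å at the path's product end beside C5-C1 measuring 1.49 Å at the path's product end.

B: Now the energies. How large is the barrier, and where does the step finish?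

A: The source of the geometries and energies is the neural network potential OrbMol v2. As a convention, counting starts at the path's first minimum, with gas-phase electronic energy. The climb to the transition state comes out as a 3.7 kcal/mol barrier. A single starting conformer underlies the barrier.

B: And the balance of the whole step?

A: The calculation finds a reaction energy of -36.4 kcal/mol, from start to end of the path. The potential aims to copy ωB97M-V with def2-TZVPD.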